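Look at the groups on the reacting atoms in `C/[C:9](=[N:3]\O)[C:8](=[O:1])[NH2:5]>>C[C:9]([N:3](O)[NH2:5])=[C:8]=[O:1]`: C9 carries a methyl group, N3 carries a hydroxyl group, and C8 is the carbonyl carbon of a primary amide, with O1 as its oxygen and N5 as its amino nitrogen. The bonds that change in this step: a nitrogen-nitrogen bond forms, a carbon-nitrogen bond breaks, a carbon-carbon single bond becomes a double bond and a carbon-nitrogen double bond becomes a single bond; the members of its class, steps that start from one molecule, drawn from a public data set and recomputed here, share this pattern. The class takes in which changing bonds share an atom and leaves out all else in a structure; in size the members go up to 9 non-hydrogen atoms. The starting molecule, `C/[C:9](=[N:3]\O)[C:8]([NH2:5])=[O:1]`, is an open-chain oxime whose carbon C9 is joined directly to the amide carbon C8. N5 sits on C8 and N3 sits on C9, so the two nitrogens stand on neighbouring carbons. In this molecule N3 is bonded only to C9 and its hydroxyl oxygen, while C8 is bonded to C9, O1 and N5. The amino group passes from carbon to nitrogen: C8-N5 breaks and N5-N3 forms. In the same step, C8-C9 rises to a double bond and C9-N3 drops to a single bond. At the saddle point, C8, C9, N3 and N5 form a ring of four atoms, and O1 lies outside it. The product, `C[C:9](=[C:8]=[O:1])[N:3]([NH2:5])O`, is a ketene: C9 now bears N3 and is double-bonded to C8, and N3 now bears the amino nitrogen N5 beside its hydroxyl group. The two structures are isomers, and neither carries a formal charge. Both barriers are electronic energies in the gas phase, counted from the minimum at the reactant end of the path, on geometries from B3LYP-D3(BJ)/def2-SVP. The barrier of this step: 88.0 kcal/mol at M06-2X/def2-TZVP; 85.9 kcal/mol at ωB97M-V/def2-TZVP; the move, -2.1 kcal/mol. For that change the class's median is -1.4 kcal/mol over 67 steps computed alike; eight of ten lie between -2.2 kcal/mol and -0.8 kcal/mol; this step lies inside that span. For a next step of this class computed alike, add the class's median to its barrier at M06-2X/def2-TZVP and allow 0.8 kcal/mol either way for the barrier at ωB97M-V/def2-TZVP: eight of ten or more of the counted steps lay inside. Taken as it is, this step's barrier at M06-2X/def2-TZVP misses the one at ωB97M-V/def2-TZVP by 2.1 kcal/mol; the sum with the median, 86.6 kcal/mol, is 0.7 kcal/mol off, within the allowance. This step is one of the 67 steps counted.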